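`N[C:3]12C3[CH:4]1C1[CH:5]3[C:2]12N`

The bonds of this step change in a ring of four atoms at the saddle point, C2, C3, C4 and C5, and the reaction as drawn is `N[C:3]12C3[CH:4]1C1[CH:5]3[C:2]12N>>N[C:3]1=[C:2](N)C2[CH:4]3C1[CH:5]23`. A class here gathers steps in which the same bonds change; in this step a carbon-carbon bond forms, two carbon-carbon bonds break and a carbon-carbon single bond becomes a double bond; its fellow members are steps that start from one molecule, from two public data sets, recomputed here. The class takes in which changing bonds share an atom and leaves out all else in a structure; in size the members go up to 10 non-hydrogen atoms.

The reactant is a prismane: six carbon atoms form two three-membered rings, and three carbon-carbon bonds join one ring to the other. One of these rings holds C3 and C4; the other holds C2 and C5. C3 and C2 are bonded to each other, in one of the three links between the rings, and each carries an amino group. C4 and C5 each carry a hydrogen atom, and in the reactant they share no bond. The two unlabelled carbons of the cage each carry a hydrogen atom as well. C3-C4 breaks in the one ring, and C2-C5 breaks in the other. C4-C5 forms. C3-C2 rises to a double bond. The product is a benzvalene: the new C4-C5 bond is shared by two three-membered rings, and C4 and C5 now each bear a hydrogen atom and three carbon neighbours. C3 and C2 now each bear an amino group and two carbon neighbours, one of them across the new double bond.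

The two barriers are taken from the minimum at the reactant end of the path; one level serves throughout, B3LYP-D3(BJ)/def2-SVP in the gas phase, for geometries and harmonic frequencies too; in this class one molecule passes through the saddle point. Vibrations keep half a quantum each even at absolute zero: the zero-point energy; its change on the way to the saddle point goes into the barrier. This step's barrier: 34.6 kcal/mol in electronic energy, 32.2 kcal/mol with zero-point energy; the correction is -2.4 kcal/mol. Four in five of 406 counted steps of the class show a correction from -3.8 kcal/mol to -2.0 kcal/mol, median -2.8 kcal/mol; this step's correction lies inside that range. With only the electronic barrier of a further step in hand: take off 2.8 kcal/mol, keep 1.0 kcal/mol as margin; at least four of five counted steps lay inside. The rule's answer for this step is 31.8 kcal/mol, the calculated barrier 32.2 kcal/mol; they part by 0.4 kcal/mol: inside the margin.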